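Let us start with what all four paths share. The diene `Br[C:3]([CH:2]=[CH2:8])=[CH2:5]` carries bromine on C3, and its two methylene ends are C8 and C5. The enone `C[C:9]1=[CH:7]CCC1=O` has a five-membered ring with a methyl group on C9, next to the carbonyl carbon, and a hydrogen on C7. In every path two carbon-carbon bonds form between the diene ends and C7 and C9. In every path the reacting atoms form a ring of six atoms at the transition state. In the drawn product the old double bonds of the diene are single, as is the enone's old C7-C9 double bond, and the double bond sits between C2 and C3.

Now the fork. In the para paths C8-C9 forms and C5-C7 forms, as in `Br[C:3]([CH:2]=[CH2:8])=[CH2:5].C[C:9]1=[CH:7]CCC1=O>>C[C@:9]12C(=O)CC[C@H:7]1[CH2:5][C:3](Br)=[CH:2][CH2:8]2`. In the meta paths the diene is turned round: C8-C7 forms and C5-C9 forms, which gives `C[C@@]12CC(Br)=CC[C@@H]1CCC2=O` on the endo meta path. Each pairing comes in an endo and an exo shape, and we get four paths: endo para, endo meta, exo para, exo meta. What do we want to know? How far have the new bonds come at each transition state? Which of the two has come further? How high is each barrier, and how far apart do the barriers lie?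

Before we speak of bond orders, a word on the convention: charges are IAO charges and bond orders are Wiberg bond orders in the IAO basis, at B3LYP-D3(BJ)/def2-SVP. On the place of the saddle points, the transition state is early in all four paths. For the endo para path, the two forming bonds have made 36% of their change in bond order on average at the transition state of the endo para path, and at the transition state of the endo para path, C8-C9 is less advanced than C5-C7. The calculation also assigns it a synchronicity of 0.73 at the transition state of the endo para path. For the endo meta path, at the transition state of the endo meta path, C8-C7 is further along than C5-C9, and we find a synchronicity of 0.77 at the transition state of the endo meta path. Turning to exo para, at the transition state of the exo para path, C5-C7 is further along than C8-C9. The exo meta path shows a synchronicity of 0.82 at the transition state of the exo meta path.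

Now we need energies, and their convention: the level is ωB97M-V/def2-TZVP//B3LYP-D3(BJ)/def2-SVP in the gas phase and the energies are given in electronic energy, unless something else is named; a barrier is counted from the separated molecules. The endo para path has a barrier of 20.9 kcal/mol in electronic energy above the separated molecules at ωB97M-V/def2-TZVP//B3LYP-D3(BJ)/def2-SVP in the gas phase on the endo para path. The endo meta path comes to a barrier of 21.2 kcal/mol in electronic energy above the separated molecules at ωB97M-V/def2-TZVP//B3LYP-D3(BJ)/def2-SVP in the gas phase on the endo meta path. For the exo para path we write down a barrier of 21.8 kcal/mol in electronic energy above the separated molecules at ωB97M-V/def2-TZVP//B3LYP-D3(BJ)/def2-SVP in the gas phase on the exo para path. The exo meta path shows a barrier of 22.3 kcal/mol in electronic energy above the separated molecules at ωB97M-V/def2-TZVP//B3LYP-D3(BJ)/def2-SVP in the gas phase on the exo meta path. Across the four we have a range of 1.4 kcal/mol between the lowest and the highest value of the barrier in electronic energy above the separated molecules at ωB97M-V/def2-TZVP//B3LYP-D3(BJ)/def2-SVP in the gas phase in the series.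

How do the product sides compare? The computed values stand in rising order of the reaction energy in electronic energy between the separate, relaxed molecules of the two sides at ωB97M-V/def2-TZVP//B3LYP-D3(BJ)/def2-SVP in the gas phase: the endo para path, -41.4 kcal/mol, and the exo para path, -41.4 kcal/mol, and the endo meta path, -41.3 kcal/mol, and the exo meta path, -41.3 kcal/mol, about the same.

What about the two endo paths side by side? Here the barrier in electronic energy above the separated molecules at ωB97M-V/def2-TZVP//B3LYP-D3(BJ)/def2-SVP in the gas phase of the endo para path and that of the endo meta path lie 0.3 kcal/mol apart, which counts as about the same. As for a verdict, the endo para path and the endo meta path lie too close to name a winner.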